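Bonds to make and break, by label, in `[CH2:3]=[S+:5][O-:9].CC/[CH:6]=[CH:7]/C=O>>CC[C@@H:6]1[O:9][S:5][CH2:3][C@H:7]1C=O`. As drawn, from left to right, this step is a 1,3-dipolar cycloaddition of a sulfine (a thiocarbonyl oxide) to an alkene.

Two bonds form: C3-C7 and O9-C6. C3-S5 drops to a single bond, and C7-C6 drops to a single bond, while each of those atom pairs stays joined as drawn.

Now the partners, atom by atom. The sulfine is a chain of three heavy atoms. C3 is a methylene end carrying two hydrogens, and it is double-bonded to S5. S5 is singly bonded to O9 and carries a formal plus charge, and O9 carries a formal minus charge. The other molecule is a five-carbon aldehyde with a double bond between C6 and C7, drawn trans. C6 carries one hydrogen and an ethyl group. C7 carries one hydrogen and the aldehyde group, whose own carbon and oxygen have no label and take no part in the bond changes.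

The pairing of ends is worth noting down: the methylene end of the sulfine goes to the carbon bearing the aldehyde group, and the oxygen end goes to the carbon bearing the ethyl group. At the saddle point the reacting atoms form a ring of five atoms, and the transition state is endo, with the aldehyde's carbonyl group s-trans to the reacting C6-C7 double bond.

What is new in the product is a five-membered ring with sulfur and oxygen side by side, no formal charge, and stereocentres at C6 and C7.

On geometries from B3LYP-D3(BJ)/def2-SVP throughout: electronic energies in the gas phase, with barriers from the separated molecules. Between B3LYP/def2-SVP and B3LYP-D3(BJ)/def2-SVP this step's barrier moves by -7.7 kcal/mol: from 15.7 kcal/mol to 8.0 kcal/mol. Among the 423 steps of its class computed alike the median move is -10.3 kcal/mol; between -12.4 kcal/mol and -8.1 kcal/mol lie eight of ten: this step lies over the upper end of that span. The barrier at B3LYP/def2-SVP with the class's median added came within 2.2 kcal/mol of the barrier at B3LYP-D3(BJ)/def2-SVP in eight of ten or more of these steps: allow for as much on a next step of the class. On this step itself 15.7 kcal/mol with the median added gives 5.4 kcal/mol, 2.6 kcal/mol from the 8.0 kcal/mol at B3LYP-D3(BJ)/def2-SVP: outside that allowance. Oxidised sulfur needs a larger basis than def2-SVP. On the same geometries the more reliable ωB97M-V/def2-TZVP gives this step a barrier of 18.7 kcal/mol.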